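The question is how high the barrier is for the loss of dihydrogen from `CC(=O)[C:6]1=[CH:4][CH2:5]O[CH2:7]1` to give `CC(=O)c1ccoc1`, and what the transition state looks like.

The forecaster could see the structures, the bonds that change, the level and the medium, and it could see no number of the calculation. The ring of `CC(=O)[C:6]1=[CH:4][CH2:5]O[CH2:7]1` has five members: C4, C5, the oxygen, C7 and C6. C4 and C6 share the double bond, the acetyl group stands on C6, and C5 and C7 each flank the oxygen. H5 is bonded to C5 and H7 to C7. In `CC(=O)[c:6]1[cH:4][cH:5]o[cH:7]1` the same ring is a furan, and the two hydrogens have left as one molecule. H5-H7 forms, H5-C5 and C7-H7 break, C5-C4 and C6-C7 rise to double bonds, and C4-C6 drops to a single bond.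

The forecaster reasoned that this was a concerted elimination of hydrogen across the ring. It reasoned that six electrons would move in a closed loop through a single cyclic transition state. The forecaster thought that the step would be thermally allowed. It argued that the two strong carbon-hydrogen bonds would have to stretch substantially before the very strong bond between the hydrogens had much formed. The forecaster expected the ring to pucker to bring the two hydrogens within reach. It expected the ring oxygen to help somewhat and the acetyl group to help only slightly. It judged that the free hydrogen would bring its gain in entropy too late to help the barrier. The forecaster concluded with a single value for the barrier, a common value for the two carbon-hydrogen lengths and a value for the distance between the hydrogens. It expected a roughly synchronous, central transition state.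

Now the calculation, beginning with the bonds that break. The reactant has H5-C5 at 1.11 Å at the reactant end of the path and C7-H7 at 1.11 Å. The optimised transition state has H5-C5 at 1.52 Å at the transition state. For the other breaking bond, the same structure shows C7-H7 at 1.49 Å. The forecast of 1.47 Å for C7-H7 is 0.02 Å shorter than the calculated value and counts as a hit.

The hydrogen molecule ends with H5-H7 at 0.76 Å at the product end of the path. The forming bond in the transition state shows H5-H7 at 1.05 Å at the transition state. The forecast of 0.98 Å for H5-H7 is 0.07 Å shorter than the calculated value and counts as a hit.

Lengths give way to the electrons. By bond order is meant the Wiberg bond order in the IAO basis, by charge the IAO charge, at B3LYP-D3(BJ)/def2-SVP. The bond order of H5-C5 at the transition state, 0.45, and that of C7-H7, 0.47, are about the same. The forming bond carries an H5-H7 bond order of 0.42 at the transition state. Within the ring, the transition state has a C5-C4 bond order of 1.26, a C6-C7 bond order of 1.20 and a C4-C6 bond order of 1.55. The calculation places a charge of 0.13 e on H5 at the reactant end of the path, then a charge of 0.01 e on H5 at the transition state. The partner hydrogen carries a charge of 0.14 e on H7 at the reactant end of the path, then a charge of 0.01 e on H7 at the transition state.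

How far has each bond come? H5-H7 has covered 42% of the way to its product bond order. H5-C5 has covered 52% of the way to its product bond order. C7-H7 has covered 49% of the way to its product bond order. On average the three forming and breaking bonds stand at 48% of their change in bond order. At the transition state, H5-C5 and C7-H7 are about equally far along, and along the path H5-C5 and C7-H7 change together. The structure has a synchronicity of 0.94 at the transition state. The path has a single stage. As to the position of this structure on the path, the blind forecast that the transition state would be central holds: this is a central transition state.

The remaining question is the height of the barrier. What follows is free energy (low modes after Grimme, 1 atm) at ωB97M-V/def2-TZVP on geometries from B3LYP-D3(BJ)/def2-SVP in the gas phase wherever nothing else is named, with each barrier counted from the reactant at its lowest located minimum. The step as a whole comes out with a reaction energy of -0.6 kcal/mol in free energy (low modes after Grimme, 1 atm) between the separate, relaxed molecules of the two sides at ωB97M-V/def2-TZVP//B3LYP-D3(BJ)/def2-SVP in the gas phase. In the calculation, keeping the structures of the saddle point and of the minima on both sides as B3LYP-D3(BJ)/def2-SVP gave them, the barrier in free energy (low modes after Grimme, 1 atm) above the reactant at its lowest located minimum in the gas phase is 47.0 kcal/mol at B3LYP-D3(BJ)/def2-SVP, 48.7 kcal/mol at B3LYP-D3(BJ)/def2-TZVP, 51.5 kcal/mol at M06-2X/def2-TZVP, 51.2 kcal/mol at ωB97X-D/def2-TZVP and 49.9 kcal/mol at ωB97M-V/def2-TZVP. The blind forecast of 49.0 kcal/mol for the barrier in free energy (low modes after Grimme, 1 atm) above the reactant at its lowest located minimum at ωB97M-V/def2-TZVP//B3LYP-D3(BJ)/def2-SVP in the gas phase lies 0.9 kcal/mol under the calculated value and counts as a hit.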